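`C[C:9]1=[C:7](F)[CH2:5][S:2](=O)(=O)[CH2:8]1>>C[C:9]([C:7](F)=[CH2:5])=[CH2:8].O=[S:2]=O`

`C[C:9]1=[C:7](c2ccco2)[CH2:5][S:2](=O)(=O)[CH2:8]1>>C[C:9]([C:7](c1ccco1)=[CH2:5])=[CH2:8].O=[S:2]=O`

Taken from left to right as drawn, the one reaction is a cheletropic loss of sulfur dioxide from a 3-sulfolene to a diene and so is the other.

The single change between the two structures is the group on C7: a fluorine atom in the fluoro member, and in the 2-furyl member a 2-furyl ring, attached through the ring carbon next to its oxygen. The left-hand side of each reaction holds one molecule, a five-membered ring of S2, C5, C7, C9 and C8 with a double bond between C7 and C9. The right-hand side holds two molecules: sulfur dioxide, identical for both members, and a diene with the open chain C5, C7, C9, C8. C5-S2 breaks and C8-S2 breaks, so the ring is gone and S2 is bonded to no carbon. C5-C7 rises to a double bond, C9-C8 rises to a double bond, and C7-C9 drops to a single bond. On the left-hand side the group sits on C7, an atom at which two of these bond changes meet, and next to C5, which carries one of the two breaking bonds. On the right-hand side it sits on the same C7, an inner carbon of the diene, bonded to C5 by a double bond and to C9 by a single bond.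

Reactants and products keep the structures optimised at B3LYP-D3(BJ)/def2-SVP, where their harmonic frequencies are computed as well; lower means further towards the negative; at 1.0 kcal/mol or less apart, two reaction energies are too close to call; neither the level nor the medium changes: each number is a reaction energy at B3LYP-D3(BJ)/def2-SVP in the gas phase; a reaction energy is, for both members, the difference between the separate, relaxed molecules of the two sides, left-hand side subtracted from right-hand side; in the free energies the temperature is 298.15 K and each molecule is an ideal gas at 1 atm; one molecule ends as two in both reactions: translation and rotation are gained at the cost of vibration, a gain of entropy that the free energy counts and the electronic energy does not.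

The fluoro member's reaction energy in electronic energy amounts to 5.1 kcal/mol, the 2-furyl member's to 12.7 kcal/mol; the difference comes to 7.6 kcal/mol, and the lower value belongs to the fluoro member.

In free energy the fluoro member shows a reaction energy of -10.8 kcal/mol, the 2-furyl member one of -3.6 kcal/mol: the fluoro member is lower in reaction energy by 7.2 kcal/mol.

The difference, the 2-furyl member's reaction energy less the fluoro member's, is what a formal exchange would cost or give: the 2-furyl member's reaction forwards together with the fluoro member's backwards.

The fluoro member's reaction energy shifts by -15.9 kcal/mol between electronic energy and free energy; the 2-furyl member's shifts by -16.3 kcal/mol; the difference was +7.6 kcal/mol and becomes +7.2 kcal/mol: a change of 0.4 kcal/mol.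

From 285 reactions of this class 365 pairs were formed and counted: the median sizes are 16.4 kcal/mol for the shift of a reaction energy and 0.4 kcal/mol for the change of a difference; in eight pairs out of ten the change stays at 0.8 kcal/mol or less; of 269 pairs with a lower member in electronic energy, that member is still the lower in free energy in 248, the other one in none, and the call is too close in 21; this pair was itself counted.

Given a further pair from this class, take the difference as it stands in electronic energy and use that value in free energy: eight pairs out of ten stay within 0.8 kcal/mol; the lower member stays the lower in 248 of 269 pairs that can be ranked; single reaction energies are shifted at least twice as much, 16.4 kcal/mol against 0.4 kcal/mol in the median; the 0.8 kcal/mol reflects how the differences scatter, not how accurate the harmonic treatment is.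

The rule, applied to this pair, misses by 0.4 kcal/mol, within the 0.8 kcal/mol allowed; in electronic energy as in free energy, the lower reaction energy belongs to the fluoro member.

How often such an estimate holds was counted on some computed cases of the class; for further cases it may hold less often.

The electronic reaction energies are better taken from ωB97M-V/def2-TZVP, which on the same geometries gives +15.1 kcal/mol for the fluoro member and +20.4 kcal/mol for the 2-furyl member. In free energy that makes +4.1 kcal/mol for the 2-furyl member, which is uphill, not downhill.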